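Student: If somebody looks only at the drawn structures of this rearrangement, how high a barrier and what kind of transition state does that lead to, and how does the calculation answer?

Let us start with what the forecaster could see and what not. On view were the two structures, `CS/[CH:9]=[CH:1]/[O:8][CH2:6][CH:4]=[CH2:3]` going to `CS[C@H:9]([CH2:3][CH:4]=[CH2:6])[CH:1]=[O:8]`, together with the bonds that change. Hidden were every energy, every length and every bond order. From the drawings alone anyone can follow the chain of six reacting atoms: C9, C1, O8, C6, C4, C3. C9-C3 forms and O8-C6 breaks. C1-O8 rises to a double bond, which turns the ether oxygen into the oxygen of an aldehyde. C6-C4 rises to a double bond as well. C9-C1 drops to a single bond, and C4-C3 drops to a single bond. The methylthio group stands on C9, the carbon that becomes the stereocentre of the product.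

Now the reasoning. The forecaster reasoned that sulfur beside C9 would stabilise whatever radical or cationic character that carbon takes on at the transition state. It expected this to bring the barrier down somewhat against the same skeleton without a substituent. The forecaster thought that a group at this position would also make it costlier to bring C9 and C3 close, so the net effect should be small. The guessed barrier was therefore set slightly under what the forecaster assumed for the unsubstituted skeleton. For the geometry, the forecaster pictured a stretched but still connected carbon-oxygen bond and a still distant carbon-carbon contact. Because of the sulfur, it expected the new bond to be a little longer and the breaking bond a little further on than in the parent. The forecaster judged that making and breaking would be similarly advanced, and it guessed a central transition state.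

Then comes the calculation, beginning with geometry. The reacting atoms form a ring of six atoms in a chair shape, and the optimised saddle point has a single imaginary frequency of 394i cm-1. Across the gap where the new bond is made, it shows a C9-C3 distance of 2.39 Å at the transition state, against a C9-C3 distance of 1.54 Å at the product end of the path. On that separation, the blind forecast of 2.30 Å for C9-C3 at the transition state was 0.09 Å too short, which counts as a hit. The ether bond starts with an O8-C6 distance of 1.42 Å at the reactant end of the path, and the saddle point has an O8-C6 distance of 1.98 Å at the transition state. The forecast of 1.95 Å for O8-C6 was 0.03 Å too short, which counts as a hit.

Next, the height of the climb. A word on conventions belongs here: what follows is electronic energy at ωB97M-V/def2-TZVP on geometries from B3LYP-D3(BJ)/def2-SVP in the gas phase wherever nothing else is named, with each barrier counted from the reactant at its lowest located minimum. The reaction passes over a barrier of 32.9 kcal/mol in electronic energy above the reactant at its lowest located minimum at ωB97M-V/def2-TZVP//B3LYP-D3(BJ)/def2-SVP in the gas phase. As to this energy, the blind forecast of 29.0 kcal/mol for the barrier in electronic energy above the reactant at its lowest located minimum at ωB97M-V/def2-TZVP//B3LYP-D3(BJ)/def2-SVP in the gas phase was 3.9 kcal/mol too low. Beyond the saddle point the product side lies at a -18.4 kcal/mol reaction energy in electronic energy between the separate, relaxed molecules of the two sides at ωB97M-V/def2-TZVP//B3LYP-D3(BJ)/def2-SVP in the gas phase.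

What remains is how far each bond has come at the top. For that we need bond orders, and the bond orders are of Wiberg's kind, in the IAO basis and the charges are IAO charges, at B3LYP-D3(BJ)/def2-SVP. The two partial bonds appear as C9-C3 with a bond order of 0.28 at the transition state and O8-C6 with a bond order of 0.40. Counted as progress, C9-C3 has made 29% of its change in bond order, while O8-C6 has made 58% of its change in bond order. Breaking is thus further along than making, whereas the forecaster had guessed that the two would be similarly advanced. Furthermore, on average the two forming and breaking bonds stand at 43% of their change in bond order. Regarding the place of the saddle point along the path, the blind forecast that the transition state would be central holds: this is a central transition state.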